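Notes to self on the cycloaddition of `C/N=[NH+]/[C-](C)O` with `C#C`, walked from the reactant end of the path, where every bond is still as drawn.

Start with the labelled structures: `C/[N:9]=[NH+:5]/[C-:3](C)O` and `[CH:1]#[CH:6]`. In the three-atom partner the chain runs C3, N5, N9. C3 carries the formal negative charge, a methyl group and a hydroxyl group. N5 in the middle carries the formal positive charge and a hydrogen. N9 at the other end carries a methyl group and is drawn with a double bond to N5. The other partner is plain ethyne, C1 and C6 joined by a triple bond, each with a hydrogen.

The product is `C[N:9]1[CH:6]=[CH:1][C:3](C)(O)[NH:5]1`, a five-membered ring. Reading around it: N9, C6, C1, C3, N5 and back to N9. Two bonds have to be made to get there. C3-C1 forms, and N9-C6 forms. In the drawing C6-C1 drops to a double bond, and N9-N5 drops to a single bond. The formal charges on C3 and N5 are gone in the product.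

Questions to carry along the path. Where in the stretch of bond change does the transition state lie? How high is it? How long are the two new contacts there? Do the two new bonds change together or one after the other?

Conventions, said once so I do not trip over them later: the bond orders are of Wiberg's kind, in the IAO basis and the charges are IAO charges. For the energies, unless something else is named, an energy here is an electronic energy at B3LYP-D3(BJ)/def2-SVP in the gas phase, and a barrier is counted from the complex of the two partners.

The place to look at is the top of the profile, with an eye on the two ends of the three-atom chain and their distances to the ethyne carbons. In the calculation, the transition state lies at 26% of the stretch of the path in which the bonds change. At that place, 26% into the stretch of the path in which the bonds change, the electronic energy at B3LYP-D3(BJ)/def2-SVP in the gas phase stands at 9.8 kcal/mol above the complex of the two partners; C3-C1 is 2.42 Å long (bond order 0.20), N9-C6 is 2.30 Å long (0.24). How do the two contacts stand relative to each other there? The computed bond orders say that at the transition state, C3-C1 and N9-C6 are about equally far along.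

Now the height itself. The path's own level gives a barrier in electronic energy above the complex of the two partners at B3LYP-D3(BJ)/def2-SVP in the gas phase that comes to 9.8 kcal/mol. A single-point check on the same geometries yields a barrier in electronic energy above the complex of the two partners at ωB97M-V/def2-TZVP//B3LYP-D3(BJ)/def2-SVP in the gas phase that comes to 10.8 kcal/mol.

Next, move on past the top toward the product end and look at the same two contacts again, lengths and bond orders both, plus the energy relative to the starting complex. What does the ring look like there? The optimised path has this: 76% into the stretch of the path in which the bonds change, the electronic energy at B3LYP-D3(BJ)/def2-SVP in the gas phase stands at 25.6 kcal/mol below the complex of the two partners; C3-C1 is 1.85 Å long (bond order 0.78), N9-C6 is 1.74 Å long (0.86).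

That leaves the question of sequence, which needs the whole stretch and not any single point on it. For each new bond I want the place where its change is at its midpoint. For the carbon-carbon contact, C3-C1 reaches half of its change at 50% of the stretch of the path in which the bonds change. For the nitrogen-carbon contact, N9-C6 reaches half of its change at 53% of that stretch. On the question of sequence the calculation finds that along the path C3-C1 and N9-C6 change together.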